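What does the barrier of this ring-forming step do between the two calculations, and what should I allow for on a next step of its kind?

Start with the groups on and next to the reacting atoms in `C=[C:7]=[C:8](O)/[N:3]=[CH:6]\C>>C=[C:7]1[N:3]2[C:8]1(O)[CH:6]2C`. What changes in this step is this: a carbon-carbon bond forms, a carbon-nitrogen bond forms, a carbon-carbon double bond becomes a single bond and a carbon-nitrogen double bond becomes a single bond; the class of this step holds steps that start from one molecule, taken from a public data set and computed anew, that share one pattern of such changes with it. Of a structure only the changing bonds, and which of them have an atom in common, decide on membership; 9 non-hydrogen atoms is the largest member's size.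

The reactant is one open-chain molecule that begins with a cumulated run of three carbons: a terminal methylene carbon, then C7, then C8. C7 bears no hydrogen and has two double bonds, one to the methylene end and one to C8. C8 bears a hydroxyl group and is joined by a single bond to N3. N3 has a double bond to C6, and C6 bears one hydrogen and a methyl group. Read along the chain, C7, C8, N3 and C6 form a row of four atoms with a double bond at each end.

Two new bonds link this row across itself. C8-C6 forms between the two carbons that flank N3, and N3-C7 forms between the nitrogen and the other neighbour of C8. C8-C7 drops to a single bond, and C6-N3 drops to a single bond.

The product has two three-membered rings, one of C7, N3 and C8 and one of N3, C6 and C8, and they share the bond between N3 and C8. In it C7 bears an exocyclic double bond to the methylene end, C8 bears the hydroxyl group, and N3 is bonded to three ring atoms.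

Both barriers are electronic energies in the gas phase, counted from the minimum at the reactant end of the path, on geometries from B3LYP-D3(BJ)/def2-SVP. The barrier of this step: 57.0 kcal/mol at M06-2X/def2-TZVP; 57.1 kcal/mol at ωB97M-V/def2-TZVP; the move, +0.1 kcal/mol. In its class, 91 steps computed alike, the same change comes to -1.3 kcal/mol in the median and to between -2.8 kcal/mol and +0.5 kcal/mol in eight of ten: this step lies inside that span. The class moves by -1.3 kcal/mol in the median, by less than its allowance; on a single step the median may help or not; the barrier at ωB97M-V/def2-TZVP of a next step computed alike is estimated by its barrier at M06-2X/def2-TZVP with the class's median added, give or take 1.8 kcal/mol: in the class itself that held for eight of ten or more of the steps. This step itself: 57.0 kcal/mol at M06-2X/def2-TZVP against 57.1 kcal/mol at ωB97M-V/def2-TZVP, 0.1 kcal/mol apart; with the median added 55.7 kcal/mol, 1.4 kcal/mol apart: within the allowance; here the barrier at M06-2X/def2-TZVP taken as it is lies nearer than the sum. This step is itself among the 91 steps counted.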